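`CO[C@@:8]12[CH:3]=[CH:10][C@@H:2]([O:9][C:5]1=O)[C:4](C(F)(F)F)=[CH:6]2>>CO[c:8]1[cH:3][cH:10][cH:2][c:4](C(F)(F)F)[cH:6]1.O=[C:5]=[O:9]`

`CO[C@@:8]12[CH:3]=[CH:10][C@@H:2]([O:9][C:5]1=O)[C:4](SC)=[CH:6]2>>CO[c:8]1[cH:3][cH:10][cH:2][c:4](SC)[cH:6]1.O=[C:5]=[O:9]`

One class holds both reactions shown: taken from left to right as drawn, either one is a retro-Diels-Alder loss of carbon dioxide from the bicyclic adduct of a 2-pyrone and an alkyne.

The single change between the two structures is the group on C4: a trifluoromethyl group in the trifluoromethyl member, a methylthio group in the methylthio member. The left-hand side of each reaction is one bicyclic molecule with two bridgehead carbons, C8, which bears a methoxy group, and C2. Three bridges of two atoms each join these bridgeheads: C3 and C10, double-bonded to each other; C6 and C4, also double-bonded to each other; and C5 and O9, with C5 carrying a carbonyl oxygen. The right-hand side is two molecules: a benzene ring carrying the methoxy group and the group that varies, and carbon dioxide, which contains C5 and O9. In both members, C8-C5 and C2-O9 break, and no new bond joins atoms that are unbonded on the left. O9-C5 rises to a double bond. C8-C3, C8-C6, C10-C2 and C2-C4, single on the left, gain double-bond character as bonds of the benzene ring. C3-C10 and C6-C4, double on the left, are bonds of that ring on the right. The varied group sits on C4 on both sides. C4 is next to C2, an atom of a breaking bond, and C6 stands between C4 and C8. In the benzene ring, the varied group is meta to the methoxy group.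

The four reaction energies are computed at B3LYP-D3(BJ)/def2-SVP for the gas phase; the same structures, optimised at B3LYP-D3(BJ)/def2-SVP, are used for both kinds of energy, and the harmonic frequencies come from that level; for both members the reaction energy is taken between the separate, relaxed molecules of the two sides, right-hand side less left-hand side; which member has the lower, that is the more negative, reaction energy is said only for differences above 1.0 kcal/mol; the conditions behind a free energy are an ideal gas at 1 atm for each molecule, and 298.15 K; both reactions split one molecule into two; the entropy gained with the new free motion enters only the free energy, with a minus sign.

In electronic energy the trifluoromethyl member shows a reaction energy of -54.3 kcal/mol, the methylthio member one of -51.2 kcal/mol: a difference of 3.1 kcal/mol, and the trifluoromethyl member lies lower.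

In free energy, -67.6 kcal/mol is computed as the reaction energy of the trifluoromethyl member, -64.2 kcal/mol as that of the methylthio member; the trifluoromethyl member's reaction energy is the lower of the two, by 3.4 kcal/mol.

Subtracting the trifluoromethyl member's reaction energy from the methylthio member's gives the energy of a formal exchange: the methylthio member's reaction forwards, the trifluoromethyl member's backwards.

The shifts from electronic energy to free energy are -13.3 kcal/mol (the trifluoromethyl member) and -13.0 kcal/mol (the methylthio member): the difference goes from +3.1 kcal/mol to +3.4 kcal/mol, a change of 0.3 kcal/mol.

The count for this class covers 326 pairs built from 245 reactions: the median shift of a reaction energy is 13.4 kcal/mol in size, the median change of a difference 0.4 kcal/mol; eight in ten differences change by 0.8 kcal/mol or less; a lower member is named in electronic energy in 247 pairs; in free energy that member stays lower in 213, gives way in none, and the call is too close in 34; this pair was itself counted.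

For one more pair from the class, no correction is applied: the difference in electronic energy is taken over in free energy, and eight times out of ten that misses by 0.8 kcal/mol or less; the ranking is kept in 213 of 247 ranked pairs; one reaction energy alone shifts by 13.4 kcal/mol in the median, at least double the 0.4 kcal/mol of a difference; what is measured is the change of the kind of energy, not the error of the harmonic treatment.

This pair: a change of 0.3 kcal/mol in the difference, within the 0.8 kcal/mol that covers eight pairs in ten; the trifluoromethyl member stays the lower member, in electronic energy and in free energy.

How often such an estimate holds was counted on some computed cases of the class; for further cases it may hold less often.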